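`c12c(cccc2[c:2](O[CH3:8])[c:6](-[c:3]2[o:9]cc([c:10]2[C:4](On2c3c(cccc3)nn2)=[O:7])C)[cH:5]c1)CC`

I begin with the rings. A naphthalene carries a furan, and a single bond from C6 to C3 joins them.

`c12c(cccc2[c:2](O[CH3:8])[c:6](-[c:3]2[o:9]cc([c:10]2[C:4](On2c3c(cccc3)nn2)=[O:7])C)[cH:5]c1)CC`

I look at the substituents. The naphthalene has an ethyl group on its far ring and a methoxy group on C2. The furan has a methyl group beside C10, and C10 holds C4, the carbonyl carbon of an ester made with hydroxybenzotriazole. The moving part is C6-C3, and I watch that bond. No bond forms or breaks: this is the passage of two linked aromatic rings through a common plane.

The forecaster, with only the drawing and the motion in hand, picked out this flat passage as the gentler of the pair, the methoxy side meeting the small ring oxygen and the hydrogen on C5 meeting the ester. That hydrogen still pushed against C4, or against O7 if the ester stayed in conjugation with the furan, but the forecaster reasoned that the neighbouring furan methyl already held the ester out of the ring plane and that it could turn further during the passage, relieving much of the clash. The methoxy oxygen was hemmed in by the peri hydrogen on its other side, so its methyl was pictured standing roughly perpendicular to the ring, leaving the oxygen lone pairs to repel those of O9 in the flat form. Conjugation between the rings was counted as repaying part of the cost, and the wider exterior angles of the furan as easing the contacts. At the start the forecaster pictured a clear twist, with the ester carbon lying near the methoxy oxygen or the ring face, a mild attraction lost on flattening. All this added up to a modest barrier.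

Now I open the calculation. Coordinates and energies come from a neural network potential named OrbMol v2. I read the geometry first. Of the four atoms beside the axis, C10 bears an acyl carbon, O9 is bare, C2 bears a methoxy group and C5 bears a hydrogen. At the transition state C2 faces O9 and C5 faces C10. The twist of one ring against the other reads 3° in the transition state, against about 60° at the start and about 55° at the end. For the twist at the start the forecast was 50°, about 10° too narrow. Where C2 passes O9, the nearest approach is H8···O9 at 2.54 Å. At the saddle point, where C5 meets C10, H5···O7 is down to 2.15 Å. The group joined through C10-C4 turns as well. C6-C3 stays at 1.47 Å throughout. The angle C6-C3-C10 is 133° at the start, 134° at the transition state and 132° at the end.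

I turn to the energy. Gas-phase electronic energy is meant, counted from the first minimum, where nothing else is named. The passage costs a 4.4 kcal/mol barrier in electronic energy. The path was traced from one starting conformer. The guess for the barrier in electronic energy, 5.0 kcal/mol, proved 0.6 kcal/mol too high. The thermal terms give a free energy barrier of 5.6 kcal/mol at 298 K (Grimme's treatment of low modes). The end lies at 0.2 kcal/mol in electronic energy against the start, which counts as level. In free energy at 298 K the end lies at 0.5 kcal/mol against the start. The potential was fitted to ωB97M-V with def2-TZVPD. I note one limit before I stop. Only this passage was computed, not the one that brings C2 past C10.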